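`C1CC[S:1]CC1.C/C=C/[CH2:8][Cl:4]`

The sulfur S1 in `C1CC[S:1]CC1` is bonded to two ring methylene carbons and to nothing else. The ring of this sulfide has six members. In `C/C=C/[CH2:8][Cl:4]` the methylene carbon C8 carries the chlorine Cl4 and two hydrogens, and its fourth bond goes to a carbon of a trans double bond, whose other end bears a methyl group. The reaction as drawn is `C1CC[S:1]CC1.C/C=C/[CH2:8][Cl:4]>>C/C=C/[CH2:8][S+:1]1CCCCC1.[Cl-:4]`. On the left both partners are neutral, and on the right stand a positively charged sulfur and a chloride anion. S1-C8 forms and C8-Cl4 breaks. The double bond is drawn in the same place on both sides. As drawn, from left to right, this step is a bimolecular alkylation of a sulfide by an alkyl halide to a sulfonium salt.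

From these structures the forecaster reasoned that the double bond next to C8 would ease the barrier. It reasoned that making ions from neutral partners would cost energy. The forecaster judged that these two effects would offset each other in the barrier. It thought that S1 would displace Cl4 in one stage through a single transition state rather than by ionization and later capture. The forecaster expected S1-C8 and C8-Cl4 to change together, with neither bond clearly in the lead. It judged that the transition state would be central.

Now to the calculation: energies are given in electronic energy at B3LYP-D3(BJ)/ma-def2-SVP (with p functions on hydrogen) in a conductor-like polarizable continuum model of acetonitrile, unless something else is named, and a barrier is counted from the complex of the two partners; the geometries were optimised in that medium too. Along the way, the charges are IAO charges and the bond orders are of Wiberg's kind, in the IAO basis.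

For the two bonds on C8, at 25% of the stretch of the path in which the bonds change the electronic energy at B3LYP-D3(BJ)/ma-def2-SVP (with p functions on hydrogen) in a conductor-like polarizable continuum model of acetonitrile is 7.7 kcal/mol above the complex of the two partners, with S1-C8 at 2.94 Å (bond order 0.11), C8-Cl4 at 2.27 Å (0.55).

Where does the transition state lie? The transition state lies at 42% of the stretch of the path in which the bonds change. The blind forecast that the transition state would be central holds: the two forming and breaking bonds have made 44% of their change in bond order at the transition state, on average: by that measure (under 40% early, over 60% late) it is central; where it lies on the way, in per cent of the stretch, is another measure.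

How high is that climb? The calculation arrives at a barrier of 19.2 kcal/mol in electronic energy above the complex of the two partners at ωB97M-V/def2-TZVP//B3LYP-D3(BJ)/ma-def2-SVP (with p functions on hydrogen) in a conductor-like polarizable continuum model of acetonitrile. The path itself has a barrier of 8.8 kcal/mol in electronic energy above the complex of the two partners at B3LYP-D3(BJ)/ma-def2-SVP (with p functions on hydrogen) in a conductor-like polarizable continuum model of acetonitrile. The blind forecast of 19.0 kcal/mol for the barrier in electronic energy above the complex of the two partners at B3LYP-D3(BJ)/ma-def2-SVP (with p functions on hydrogen) in a conductor-like polarizable continuum model of acetonitrile was 10.2 kcal/mol too high.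

And do the two bonds change together or one after the other? The blind forecast that the two bonds would change together along the path does not hold: along the path S1-C8 lags behind C8-Cl4. C8-Cl4 reaches half of its change at 32% of the stretch of the path in which the bonds change, and S1-C8 reaches half of its change at 64% of that stretch.

On the shape of the path, the blind forecast that the path would run in one stage holds: the path runs in one stage.

Beyond the transition state, for the same atoms S1, C8 and Cl4, at 75% of the stretch of the path in which the bonds change the electronic energy at B3LYP-D3(BJ)/ma-def2-SVP (with p functions on hydrogen) in a conductor-like polarizable continuum model of acetonitrile is 4.8 kcal/mol above the complex of the two partners, with S1-C8 at 2.32 Å (bond order 0.59), C8-Cl4 at 2.92 Å (0.08).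

At 75% of that stretch the path is not yet at its end: the energy there lies 12.3 kcal/mol above the minimum at the product end of the path. The calculation gives a -7.5 kcal/mol reaction energy in electronic energy between the minima at the two ends of the path at B3LYP-D3(BJ)/ma-def2-SVP (with p functions on hydrogen) in a conductor-like polarizable continuum model of acetonitrile.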